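Which bonds change in this step, and what margin do I keep on its barrier for a further step like it?

Let us take it patiently, and start from the groups at the reacting atoms as the drawing gives them: `C[CH:2](C)OC(N)[CH:1]=[O:9]>>C[C:2]1(C)OC(N)[CH:1]1[OH:9]`. This step is classed by the bonds that change in it: a carbon-carbon bond forms, a hydrogen-oxygen bond forms, a carbon-hydrogen bond breaks and a carbon-oxygen double bond becomes a single bond; the other members are steps that start from one molecule, taken from two public data sets and computed anew, that share this pattern. Of a structure only the changing bonds, and which of them have an atom in common, decide on membership; 10 non-hydrogen atoms is the largest member's size.

Now to the molecule itself. The reactant is an open chain with no ring. C2 is the central carbon of an isopropyl group: it carries two methyl groups, the hydrogen H2 and an ether oxygen. That oxygen is joined to a carbon that bears an amino group and a hydrogen. C1 is joined to this carbon, and it is an aldehyde carbon, with its own hydrogen and a double bond to O9. Between C2 and C1 lie two atoms, the ether oxygen and the amino-bearing carbon.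

C2-H2 breaks and O9-H2 forms, with H2 the same hydrogen in both bonds. C1-O9 drops to a single bond. C2-C1 forms and closes a ring of four atoms, which holds the ether oxygen and the amino-bearing carbon. In the product C2 bears two methyl groups and no hydrogen, and C1 bears a hydroxyl group and its own hydrogen.

Measured from the minimum at the reactant end of the path, the two barriers share one level, B3LYP-D3(BJ)/def2-SVP, which also gave geometries and harmonic frequencies; the gas counts as ideal, 1 atm, 298.15 K; in this class one molecule passes through the saddle point. A Gibbs free energy of activation adds to the electronic barrier the changes in zero-point energy, thermal enthalpy and, times minus the temperature, entropy. This step's barrier is 83.5 kcal/mol in electronic energy and 81.2 kcal/mol in free energy: a correction of -2.3 kcal/mol. 96 of this class's steps give a median correction of -2.3 kcal/mol; their middle four fifths span -3.3 kcal/mol to -1.1 kcal/mol; the step told here lies inside that range. For a further step of the class: its electronic barrier less 2.3 kcal/mol, margin 1.2 kcal/mol: enough in at least four of five counted steps. Here: 81.2 kcal/mol with the median correction, 81.2 kcal/mol by the calculation: 0.0 kcal/mol apart, inside the margin.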